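Two bonds have to be made in `c1ccc([N+:3](=[CH2:6])[O-:9])cc1.C[Se][CH:7]=[CH2:5]>>C[Se][C@@H:7]1[O:9][N:3](c2ccccc2)[CH2:6][CH2:5]1`: C6-C5 and O9-C7. Nothing is drawn as cut apart outright; what the drawing asks of the old bonds is that C6-N3 drops to a single bond and that C5-C7 drops to a single bond. N3-O9 is drawn as a single bond on both sides of the arrow.

The step drawn here, read from left to right, is a 1,3-dipolar cycloaddition of a nitrone to an alkene.

The nitrone `c1ccc([N+:3](=[CH2:6])[O-:9])cc1` carries a phenyl ring on N3, and N3 bears the formal positive charge. O9 bears the formal negative charge, and C6 is a methylene end joined to N3 by the double bond. The alkene `C[Se][CH:7]=[CH2:5]` has its methylseleno group on C7, and C5 is its methylene end. Reading the labels across the arrow, C6 of the nitrone is joined to C5 of the alkene, and O9 is joined to C7. The product `C[Se][C@@H:7]1[O:9][N:3](c2ccccc2)[CH2:6][CH2:5]1` holds a ring of five atoms, running O9, N3, C6, C5, C7 and back to O9. N3 keeps its phenyl ring and is neutral in the drawing. C7 keeps the methylseleno group and is bonded to selenium, O9, C5 and one hydrogen. The drawing leaves open the energies of this change, and with them the place of the transition state on the path, which is followed here from the reactant end.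

Unless the sentence names something else, read every energy as electronic energy at B3LYP-D3(BJ)/def2-SVP in the gas phase and every barrier as measured from the complex of the two partners. The transition state computed for this step is the endo one. The bond orders are of Wiberg's kind, in the IAO basis. In the calculation, the two pairs to look at along the path are C6 with C5 and O9 with C7: 2% of the way along the stretch of the path in which the bonds change, the electronic energy at B3LYP-D3(BJ)/def2-SVP in the gas phase lies 4.8 kcal/mol above the complex of the two partners; C6-C5 measures 2.73 Å (bond order 0.07), O9-C7 measures 2.69 Å (0.05).

Where does the transition state lie? The transition state comes at 43% of the stretch of the path in which the bonds change. How high does it stand? The calculation gives a barrier that comes to 12.2 kcal/mol in electronic energy above the complex of the two partners at B3LYP-D3(BJ)/def2-SVP in the gas phase. Beside it stands a barrier that comes to 16.5 kcal/mol in electronic energy above the complex of the two partners at ωB97M-V/def2-TZVP//B3LYP-D3(BJ)/def2-SVP in the gas phase. How far have the forming bonds C6-C5 and O9-C7 come at the transition state? At the transition state the two forming bonds stand, on average, at 36% of their change in bond order; under 40% counts as early and over 60% as late, so it is early; the per cent of the stretch measures something else, the place on the way. The path has a single stage.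

Beyond the transition state, the bonds to look at are again C6-C5 and O9-C7: 100% of the way along the stretch of the path in which the bonds change, the electronic energy at B3LYP-D3(BJ)/def2-SVP in the gas phase lies 20.3 kcal/mol below the complex of the two partners; C6-C5 measures 1.56 Å (bond order 0.97), O9-C7 measures 1.58 Å (0.87). The path goes on beyond the point at 100% of that stretch: the energy there is still 6.2 kcal/mol above the minimum at the product end of the path. The step has a reaction energy that comes to -26.5 kcal/mol in electronic energy between the minima at the two ends of the path at B3LYP-D3(BJ)/def2-SVP in the gas phase.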